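For `[BH3-:1][NH3+:4].Clc1cccc(C[CH:8]=[O:3])c1>>[BH2:1][NH2:4].Clc1cccc(C[CH2:8][OH:3])c1`, which bonds have to be made and broken, and what barrier does the step have? As drawn, from left to right, this step is a transfer of two hydrogens from an amine borane to a carbonyl group. The bonds to make are H4-O3 and H1-C8; the bonds to break are H4-N4 and B1-H1. C8-O3 drops to a single bond in the same step. B1-N4 is drawn as a single bond on both sides of the arrow. Two hydrogens change partners: H1 passes from boron to carbon, and H4 passes from nitrogen to oxygen. The hydrogen source is `[BH3-:1][NH3+:4]`. In this molecule B1 carries three hydrogens, H1 among them, and a formal negative charge; N4 carries three hydrogens, H4 among them, and a formal positive charge. The carbonyl partner is `Clc1cccc(C[CH:8]=[O:3])c1`, an aldehyde. Its C8 carries one hydrogen, a double bond to O3 and a methylene group, and O3 has no other neighbour. The methylene group links C8 to a benzene ring, and a chlorine atom stands on that ring meta to the side chain. The side chain counts two carbons, C8 and the methylene carbon, and the carbon skeleton stays as drawn in the product. The ring and the chlorine atom are separated from C8 by the methylene group, and none of their bonds changes. What is new in `Clc1cccc(C[CH2:8][OH:3])c1` is the alcohol group: C8 bears two hydrogens, the former H1 one of them, and O3 bears the former H4. In `[BH2:1][NH2:4]`, B1 and N4 each bear two hydrogens, and the formal charges are gone. Electronic energies in the gas phase, barriers from the complex of the two partners; both levels on geometries from B3LYP-D3(BJ)/def2-SVP. The barriers here count from the complex to which the two molecules first bind: at M06-2X/def2-TZVP it lies 12.3 kcal/mol below them, and from them the barrier would read -1.2 kcal/mol, a negative number. This step's barrier reads 11.1 kcal/mol at M06-2X/def2-TZVP and 13.3 kcal/mol at ωB97M-V/def2-TZVP, a move by +2.2 kcal/mol. For that change the class's median is +2.3 kcal/mol over 155 steps computed alike; eight of ten lie between +1.7 kcal/mol and +2.9 kcal/mol; this step lies inside that span. The barrier at M06-2X/def2-TZVP with the class's median added came within 0.6 kcal/mol of the barrier at ωB97M-V/def2-TZVP in eight of ten or more of these steps: allow for as much on a next step of the class. This step's own sum, 13.4 kcal/mol, misses its barrier at ωB97M-V/def2-TZVP by 0.1 kcal/mol: within the allowance; taken as it is, the barrier at M06-2X/def2-TZVP misses that at ωB97M-V/def2-TZVP by 2.2 kcal/mol; this step is one of the 155 steps counted.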